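`COC(=O)c1ccc([C:9]2=[CH:3][C@@H:1]3O[C@H:5]2[CH:7]=[CH:4]3)cc1>>COC(=O)c1ccc([C:9]#[CH:3])cc1.o1[cH:1][cH:4][cH:7][cH:5]1`

`F[C:9]1=[CH:3][C@H:1]2O[C@@H:5]1[CH:7]=[CH:4]2>>F[C:9]#[CH:3].o1[cH:1][cH:4][cH:7][cH:5]1`

Read from left to right, both reactions drawn here are of one class: each is a retro-Diels-Alder loss of an alkyne from a 7-oxanorbornadiene to a furan.

The 4-(methoxycarbonyl)phenyl member and the fluoro member share one bicyclic skeleton: a six-membered carbocycle spanned by a single oxygen bridge. The oxygen atom joins the two bridgehead carbons, C1 and C5, each of which carries one hydrogen. Two-carbon bridges link these bridgeheads on either side: C3 and C9 hold a double bond on one side, and C4 and C7 hold a second double bond on the other. C3 is bonded to C1, and C9 to C5. In each reaction C1-C3 and C5-C9 break. No bond between previously unbonded atoms forms. C9-C3 becomes a triple bond. C4-C7 drops to a single bond, while C1-C4 and C7-C5 each rise to a double bond. The oxygen stays bonded to C1 and C5. Furan, a five-membered ring, is the product common to both members. The one group that changes sits on C9, an atom that loses a bond and stands in the triple bond of the product. In the 4-(methoxycarbonyl)phenyl member C9 bears a benzene ring with an ester group at the para position; in the fluoro member C9 bears a fluorine atom directly. The other product is the alkyne built from C9 and C3: an aryl alkyne with the ester group para to the triple bond from the 4-(methoxycarbonyl)phenyl member, and fluoroethyne from the fluoro member.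

The numbers compared are barriers at B3LYP-D3(BJ)/def2-SVP in the gas phase; no structure is optimised anew for the other kind of energy: geometries and harmonic frequencies are those of B3LYP-D3(BJ)/def2-SVP; either member's barrier starts from the reactant at its lowest located minimum; gaps of 1.0 kcal/mol or less are left uncalled; the free energies are for 298.15 K, each molecule taken as an ideal gas at 1 atm.

The 4-(methoxycarbonyl)phenyl member's barrier stands at 34.6 kcal/mol and the fluoro member's at 43.5 kcal/mol in electronic energy; the gap is 8.9 kcal/mol, and the lower barrier is the 4-(methoxycarbonyl)phenyl member's.

For the 4-(methoxycarbonyl)phenyl member the barrier in free energy is 30.5 kcal/mol, for the fluoro member it is 39.8 kcal/mol: the 4-(methoxycarbonyl)phenyl member has the lower barrier, by 9.3 kcal/mol.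

From electronic energy to free energy the 4-(methoxycarbonyl)phenyl member's barrier moves by -4.1 kcal/mol and the fluoro member's by -3.7 kcal/mol; the fluoro member's barrier less the 4-(methoxycarbonyl)phenyl member's makes a gap of +8.9 kcal/mol before the change and of +9.3 kcal/mol after, a move of 0.4 kcal/mol.

Across 202 counted pairs of 157 reactions in this class, a barrier's move has a median size of 3.7 kcal/mol, a gap's move one of 0.2 kcal/mol, and eight of ten gaps move by no more than 0.5 kcal/mol; where the gap is called in electronic energy, in 95 pairs, the order holds in free energy in 82, turns in none and is too close to call in 13; this pair is one of those counted.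

When a further pair of the class is taken up, the gap in free energy is estimated as the gap in electronic energy, plus or minus 0.5 kcal/mol in eight cases of ten; a single barrier is another matter: its median move, 3.7 kcal/mol, is at least twice the gap's, 0.2 kcal/mol; what is counted is what the change of the kind of energy does to a pair's gap, not the error of the harmonic treatment.

This pair's own move of the gap, 0.4 kcal/mol, lies within the 0.5 kcal/mol that covers eight cases of ten; the order of the two holds, with the 4-(methoxycarbonyl)phenyl member the lower in electronic energy as in free energy.

How often such an estimate holds was counted on some computed cases of the class; for further cases it may hold less often.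

With the geometries unchanged, a better level, ωB97M-V/def2-TZVP, gives electronic barriers of 41.9 kcal/mol for the 4-(methoxycarbonyl)phenyl member and 50.0 kcal/mol for the fluoro member.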